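`C[N:6]=[N+:3]=[N-:8].CN(C)C(=O)[C:9](C)=[CH2:2]`

The ring of atoms in which the bonds change has five members, N6, N3, N8, C2 and C9, in this reaction: `C[N:6]=[N+:3]=[N-:8].CN(C)C(=O)[C:9](C)=[CH2:2]>>CN(C)C(=O)[C@:9]1(C)[N:6](C)[N:3]=[N:8][CH2:2]1`. One molecule is methyl azide, a chain of three nitrogens. The methyl group sits on the end atom N6, the formal positive charge on the central N3 and the formal negative charge on the other end atom N8. The other molecule is an alkene with the double bond C9-C2. C2 is a methylene end with two hydrogens. C9 carries a methyl group and a dimethylamide group, joined to C9 through the carbonyl carbon, with two methyl groups on the amide nitrogen. The methyl-bearing nitrogen meets the substituted carbon, and the new bond N6-C9 forms. The end nitrogen N8 meets the methylene end, and the new bond N8-C2 forms. N6-N3 drops to a single bond, and C9-C2 drops to a single bond. The product has a new five-membered ring with no formal charges, in which C9 now bears N6 and C2 now bears N8.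

This reaction's class has a card (the numbers of one class's reactions, counted together), which rests on 31 reactions of our own computing; each is, as drawn, a 1,3-dipolar cycloaddition of an azide to an alkene; they all pair an azide with 1,1-dicyanoethene or a 1,1-disubstituted alkene; for each the path counted is the one that bonds the substituted carbon of the alkene to the substituted nitrogen of the azide. Energies are electronic energies at ωB97M-V/def2-TZVP//B3LYP-D3(BJ)/def2-SVP in the gas phase; a barrier counts from the separated molecules. The barriers on the card centre on a median of 17.8 kcal/mol and, for eight of ten, stay between 16.0 kcal/mol and 20.4 kcal/mol. As an estimate for a member left out, the median of the others has a mean absolute error of 1.3 kcal/mol; for 77% of the members it lies within two kcal/mol. Left out in its turn, this reaction is given 17.7 kcal/mol. This reaction's barrier from the calculation itself is 21.5 kcal/mol. This barrier lies over the upper end of the span in which eight of ten of the card's barriers lie. At 3.8 kcal/mol too low, the estimate's miss is larger than the card's mean error of 1.3 kcal/mol. At the saddle point, for N6-C9 eight of ten of the card's reactions have 2.17 Å to 2.32 Å, the card estimates 2.21 Å, and the calculation gives 2.17 Å; for N8-C2 eight of ten of the card's reactions have 1.88 Å to 2.10 Å, the card estimates 2.02 Å, and the calculation gives 2.03 Å. Which of the two forming bonds is the longer, the estimate has right: N6-C9.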